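`CC/[CH:4]=[CH:2]/[CH:5]=[CH2:8].N#C[C:3]#[CH:6]>>CC[C@H:4]1[CH:2]=[CH:5][CH2:8][C:3](C#N)=[CH:6]1`

`COB(OC)/[CH:4]=[CH:2]/[CH:5]=[CH2:8].N#C[C:3]#[CH:6]>>COB(OC)[C@@H:4]1[CH:2]=[CH:5][CH2:8][C:3](C#N)=[CH:6]1`

The two reactions drawn here belong to one class: read from left to right, each is a Diels-Alder reaction with an alkyne as the dienophile.

One group changes between the two drawings: the ethyl member carries an ethyl group on C4, and the dimethoxyboryl member carries, on that same carbon, a boron atom with two methoxy groups. Everything else is identical. The diene in each member is a four-carbon chain running C8, C5, C2, C4, with a methylene end at C8 and double bonds at C8-C5 and C2-C4. The partner is the same molecule in both members: an alkyne with its triple bond at C3-C6, a cyano group on C3 and a hydrogen on C6.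

Two new carbon-carbon bonds form, C8-C3 and C4-C6, and no bond breaks. C5-C2 rises to a double bond, C8-C5 drops to a single bond, and C2-C4 drops to a single bond. C3-C6 is drawn triple in the alkyne and double in the product. The changed group sits directly on a reacting atom: C4 is one end of the diene and takes the new bond to C6. Each product is a six-membered carbon ring with double bonds at C5-C2 and C3-C6, a methylene at C8, the cyano group on C3, and the ethyl or dimethoxyboryl group on C4.

The two barriers have the same kind of zero: the separated molecules; the barriers are given in electronic energy, in the gas phase; two barriers that lie 1.0 kcal/mol or less apart count as too close to call; both levels use one set of geometries, optimised at B3LYP-D3(BJ)/def2-SVP.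

The barriers at B3LYP-D3(BJ)/def2-SVP are 13.4 kcal/mol for the ethyl member and 14.4 kcal/mol for the dimethoxyboryl member: the two lie 1.0 kcal/mol apart, too close to call.

At B3LYP-D3(BJ)/def2-TZVP, the ethyl member has a barrier of 15.4 kcal/mol and the dimethoxyboryl member one of 17.0 kcal/mol: the two lie 1.6 kcal/mol apart, and the ethyl member has the lower barrier.

The ethyl member's barrier moves by +2.0 kcal/mol from B3LYP-D3(BJ)/def2-SVP to B3LYP-D3(BJ)/def2-TZVP, the dimethoxyboryl member's by +2.6 kcal/mol: the gap (the dimethoxyboryl member's barrier less the ethyl member's) goes from +1.0 kcal/mol to +1.6 kcal/mol and so moves by 0.6 kcal/mol.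

Among 215 counted pairs that 239 reactions of the class form, 2.5 kcal/mol is the median size of a barrier's move and 0.2 kcal/mol that of a gap's; eight of ten gaps move by 0.5 kcal/mol or less; of the 138 pairs whose gap is called at B3LYP-D3(BJ)/def2-SVP, the order at B3LYP-D3(BJ)/def2-TZVP is the same in 124, the reverse in none and too close to call in 14; this pair is among those counted.

As for a further pair of this class, the gap at B3LYP-D3(BJ)/def2-TZVP is estimated as the gap at B3LYP-D3(BJ)/def2-SVP, plus or minus 0.5 kcal/mol in eight cases of ten; a single barrier is another matter: its median move, 2.5 kcal/mol, is at least twice the gap's, 0.2 kcal/mol; the 0.5 kcal/mol comes from the spread of the gaps' moves and says nothing of the error of either level.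

The gap of this pair moves by 0.6 kcal/mol, which lies beyond the 0.5 kcal/mol that covers eight cases of ten; and an order that cannot be called at B3LYP-D3(BJ)/def2-SVP is called at B3LYP-D3(BJ)/def2-TZVP: the lower barrier is the ethyl member's.

How often such an estimate holds was counted on some computed cases of the class; for further cases it may hold less often.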